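I read the drawings before anything else. The amino member is `N/[N:2]=[C:1](\N)[CH2:4][CH3:6]` and it gives `N[N:2]([C:1](N)=[CH2:4])[CH3:6]`. The hydroxy member is `N/[C:1](=[N:2]\O)[CH2:4][CH3:6]` and it gives `N[C:1]([N:2](O)[CH3:6])=[CH2:4]`. In both reactants C1 is double-bonded to N2, carries an amino group of its own, and holds an ethyl group made of C4 and C6. The methyl carbon C6 sits on C4 in the reactant and on N2 in the product. I list the bonds. C6-N2 forms. C4-C6 breaks. C4-C1 rises to a double bond. C1-N2 drops to a single bond. The four reacting atoms make a ring of four at the transition state.

What is changed? Only the group on N2: an amino group in one member, a hydroxy group in the other. I place it. N2 is the atom that receives the new bond to C6, and the varied group stands directly on it. C4 is two bonds away from N2.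

Now the expectation from the structures alone. The forecaster pictured the shifting methyl group as cation-like, so that N2 would have to supply electron density to it. It reasoned that a neighbouring nitrogen lone pair would repel the lone pair on N2 and make it more willing to bond. The forecaster argued that the oxygen of the hydroxy group would pull density away from N2 and leave it a poorer partner for the methyl group. The forecaster thought the weakening at C4 should be alike in both. It reasoned that conjugation of the terminal amino group would stabilise that reactant somewhat, which should count against the amino member. The forecaster expected the effect on N2 to outweigh this, and it guessed the amino member would have the lower barrier by some margin.

I need energies now, and I fix the convention: what follows is electronic energy at B3LYP-D3/TZVP in the gas phase wherever nothing else is named, with each barrier counted from the reactant as the data set optimised it on its own. The energies are the RGD1 data set's own, at B3LYP-D3/TZVP; the set assigned each saddle point to its reaction with a trained classifier and reports no path followed from any of them at a DFT level; bond orders and charges are ours, at B3LYP-D3(BJ)/def2-SVP on the data set's geometries.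

On the two barriers: the blind forecast that the amino member would have the lower barrier holds: the barrier in electronic energy at B3LYP-D3/TZVP in the gas phase (above the reactant as the data set optimised it on its own) for the amino member, 90.2 kcal/mol, is lower than that for the hydroxy member, 92.6 kcal/mol. Stated as a difference between the members, the barrier in electronic energy at B3LYP-D3/TZVP in the gas phase (above the reactant as the data set optimised it on its own) of the hydroxy member lies 2.4 kcal/mol above that of the amino member. The blind forecast of 3.0 kcal/mol for the gap by which the amino member would lie below the other, both barriers taken in electronic energy at B3LYP-D3/TZVP in the gas phase (above the reactant as the data set optimised it on its own), came out 0.6 kcal/mol too large, which counts as a hit.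

Next I look at each saddle point. One definition comes in here: by bond order is meant the Wiberg bond order in the IAO basis, at B3LYP-D3(BJ)/def2-SVP on the data set's geometries. I ask about C6-N2, the bond at the substituted atom, and then about C4-C6. For both bonds the calculation finds that the two members are about the same in the mean share of their change in bond order that the two forming and breaking bonds have made, the share of its change in bond order that C6-N2 has made, the share of its change in bond order that C4-C6 has made and the synchronicity, all at the transition state. As for where each saddle point sits, the transition state is central in both members.

What remains is the product side, where N2 carries both the varied group and C6. There the reaction energy in electronic energy at B3LYP-D3/TZVP in the gas phase (between the molecules of the two sides, each as the data set optimised it on its own) for the amino member, 20.4 kcal/mol, is lower than that for the hydroxy member, 24.1 kcal/mol.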